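`FC(F)[C:6]#[N+:4][S-:2].CC[C:3]#[C:8]C(=O)OC`

For the bonds that have to be made and broken, the atoms to watch are C6, C3, S2 and C8 in `FC(F)[C:6]#[N+:4][S-:2].CC[C:3]#[C:8]C(=O)OC>>CC[c:3]1[c:6](C(F)F)[n:4][s:2][c:8]1C(=O)OC`.

As drawn, from left to right, this step is a 1,3-dipolar cycloaddition of a nitrile sulfide to an alkyne.

The nitrile sulfide is a chain of three atoms: C6 is triply bonded to N4, and N4 is singly bonded to S2, with a formal plus charge on N4 and a formal minus charge on S2. C6 carries a difluoromethyl group, whose carbon holds two fluorines and one hydrogen. In the alkyne, C3 is triply bonded to C8. C3 carries an ethyl group and C8 a methyl ester, attached through its carbonyl carbon, with the methyl on the single-bonded oxygen. Neither alkyne carbon has a hydrogen on it. The right-hand side is one molecule, `CC[c:3]1[c:6](C(F)F)[n:4][s:2][c:8]1C(=O)OC`, with a five-membered ring of three carbons, one nitrogen and one sulfur. The new bonds are C6-C3, which joins the carbon bearing the difluoromethyl group to the carbon bearing the ethyl group, and S2-C8, which joins the sulfur to the carbon bearing the ester. As drawn, no bond is lost outright. With the ring written in alternating bonds, C6-N4 is a triple bond on the left and a double bond on the right, and the same goes for C3-C8. The formal charges on N4 and S2 are gone on the product side.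

The comparison is of electronic energies in the gas phase; the geometries come from B3LYP-D3(BJ)/def2-SVP and stay the same at both levels; a reaction energy is the difference between the separate, relaxed molecules of the two sides. For this step the calculation gives a reaction energy of -92.7 kcal/mol at M06-2X/def2-TZVP and of -98.9 kcal/mol at ωB97M-V/def2-TZVP: a shift of -6.2 kcal/mol. Among the 396 steps counted for this class, the median shift is -6.8 kcal/mol, with eight of ten between -7.8 kcal/mol and -5.9 kcal/mol; this step, one of those counted, lies inside that span. For a further step in this class, the estimate of the reaction energy at ωB97M-V/def2-TZVP is the value at M06-2X/def2-TZVP less 6.8 kcal/mol, usually to within 1.0 kcal/mol, that span's farthest reach from its median; what the margin covers is the shift's spread among the counted steps, not the error of either level. Worked on this step, -92.7 kcal/mol less 6.8 kcal/mol makes -99.5 kcal/mol, against -98.9 kcal/mol at ωB97M-V/def2-TZVP, a gap of 0.6 kcal/mol, inside the margin.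

How often such an estimate holds was counted on some computed cases of the class; for further cases it may hold less often.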